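The bonds to make in `[F:3][C:4][F:9].N#CC[C:5]#[C:7]C(F)(F)F>>N#CC[C:5]1=[C:7](C(F)(F)F)[C:4]1([F:3])[F:9]` are C4-C5 and C4-C7, and the drawing has none to break. The carbene, `[F:3][C:4][F:9]`, is a single carbon, C4, carrying two fluorines, F3 and F9, and no other atom. Its partner, the alkyne `N#CC[C:5]#[C:7]C(F)(F)F`, is a short chain with a triple bond between C5 and C7. C5 carries a methylene group, and that methylene ends in the cyano group. C7 carries a trifluoromethyl group. Neither alkyne carbon has a hydrogen on it. The step drawn here, read from left to right, is an addition of a singlet carbene to an alkyne (a cyclopropene forms). Both new bonds start from C4, which takes C5 and C7 as its two new neighbours. What is new in the product, `N#CC[C:5]1=[C:7](C(F)(F)F)[C:4]1([F:3])[F:9]`, is a three-membered ring of C4, C5 and C7. C5-C7 is drawn as a double bond in that ring, where the alkyne has a triple bond. C4 now bears four atoms: F3, F9, C5 and C7. Counted from the separated molecules: electronic energies, gas phase, geometries from B3LYP-D3(BJ)/def2-SVP throughout. This step's barrier is 4.1 kcal/mol at B3LYP-D3(BJ)/def2-SVP and 11.8 kcal/mol at ωB97M-V/def2-TZVP: it moves by +7.7 kcal/mol. The median move among 112 steps of its class computed alike is +6.8 kcal/mol; between +5.8 kcal/mol and +7.5 kcal/mol fall eight of ten moves: this step lies over the upper end of that span. For a next step computed alike expect the barrier at ωB97M-V/def2-TZVP within 1.0 kcal/mol of its barrier at B3LYP-D3(BJ)/def2-SVP plus the class's median: of the steps counted, eight of ten or more bear that out. Taken as it is, this step's barrier at B3LYP-D3(BJ)/def2-SVP misses the one at ωB97M-V/def2-TZVP by 7.7 kcal/mol; the sum with the median is 10.9 kcal/mol, 0.9 kcal/mol the distance left: within the allowance; the allowance is the longer of the span's two sides from the median, so a step beyond the end nearer the median can still lie within the allowance. This step belongs to the 112 steps counted.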